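`C[Si](C)(C)[C:8](=[CH2:5])[CH2:9][O:2][C:4]#[N:6]>>C[Si](C)(C)[C:8]([CH2:5][N:6]=[C:4]=[O:2])=[CH2:9]`

`CO[C:8](=[CH2:5])[CH2:9][O:2][C:4]#[N:6]>>CO[C:8]([CH2:5][N:6]=[C:4]=[O:2])=[CH2:9]`

Each of the two reactions drawn here, read from left to right, is a [3,3]-sigmatropic rearrangement of an allylic cyanate or thiocyanate to an isocyanate or isothiocyanate.

The single change between the two structures is the group on C8: the trimethylsilyl member carries a trimethylsilyl group there, bonded through silicon, and the methoxy member a methoxy group, bonded through oxygen. Each reactant is an allylic cyanate. C8 holds a double bond to the methylene carbon C5 and a single bond to the methylene carbon C9; C9 bears O2, and O2 is bonded to C4, the carbon of the cyano group, whose nitrogen is N6. In both members N6-C5 forms and O2-C9 breaks. C4-O2 rises to a double bond, C9-C8 rises to a double bond, and C8-C5 drops to a single bond; N6-C4, triple in the reactant, is double in the product. The reacting atoms C5, C8, C9, O2, C4 and N6 form a ring of six atoms at the transition state. The changed group sits on C8, an atom next to C5 and C9, the two carbons where a bond is gained and a bond is lost. The products are allylic isocyanates, with N6 on C5 and C9 as the methylene end of the double bond; the trimethylsilyl group and the methoxy group stay on C8.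

For either member a barrier is the height above the reactant at its lowest located minimum; both levels use one set of geometries, optimised at B3LYP-D3(BJ)/def2-SVP; the numbers compared are electronic energies in the gas phase; no lower barrier is named where the two lie within 1.0 kcal/mol. The trimethylsilyl member's barrier stands at 15.2 kcal/mol and the methoxy member's at 19.0 kcal/mol at B3LYP-D3(BJ)/def2-SVP, a gap of 3.8 kcal/mol with the trimethylsilyl member as the lower. The barriers at ωB97M-V/def2-TZVP are 19.3 kcal/mol for the trimethylsilyl member and 23.9 kcal/mol for the methoxy member; between the two lies a gap of 4.6 kcal/mol, the trimethylsilyl member being the lower. With the change of level the trimethylsilyl member's barrier moves by +4.1 kcal/mol and the methoxy member's by +4.9 kcal/mol; with its sign, as the methoxy member's barrier less the trimethylsilyl member's, the gap reads +3.8 kcal/mol and then +4.6 kcal/mol: a move of 0.8 kcal/mol. Among 206 counted pairs that 148 reactions of the class form, by size, the median move is 5.0 kcal/mol for a barrier and 0.7 kcal/mol for a gap, and eight gaps of ten move by 1.5 kcal/mol or less; 141 of the pairs have a gap that is called at B3LYP-D3(BJ)/def2-SVP: at ωB97M-V/def2-TZVP the order is kept in 126 of these, turned round in none and too close to call in 15; this pair is among those counted. With a further pair of the class in view, the gap at B3LYP-D3(BJ)/def2-SVP stands for the gap at ωB97M-V/def2-TZVP, give or take 1.5 kcal/mol in eight cases of ten; the barriers themselves move at least twice as far: 5.0 kcal/mol in the median against 0.7 kcal/mol; these numbers leave aside how near either level comes to the truth. For this pair the gap's move is 0.8 kcal/mol: within the 1.5 kcal/mol that covers eight cases of ten; the trimethylsilyl member has the lower barrier at B3LYP-D3(BJ)/def2-SVP and at ωB97M-V/def2-TZVP alike: the order holds.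

How often such an estimate holds was counted on some computed cases of the class; for further cases it may hold less often.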